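`c1cncc([C:5]2=[CH:9][CH2:1][C:3](=[O:7])[CH2:8]2)c1>>[O+:7]#[C-:3].c1cncc([C:5]([CH:9]=[CH2:1])=[CH2:8])c1`

`Cl[C:5]1=[CH:9][CH2:1][C:3](=[O:7])[CH2:8]1>>[O+:7]#[C-:3].Cl[C:5]([CH:9]=[CH2:1])=[CH2:8]`

Each of the two reactions drawn here, read from left to right, is a cheletropic loss of carbon monoxide from a cyclic ketone to a diene.

In the 3-pyridyl member and the chloro member alike, the reactant is a five-membered cyclic ketone with one carbon-carbon double bond in its ring. The carbonyl carbon C3 carries O7 and is bonded to the two methylene carbons C1 and C8. C1 is bonded to C9, which bears one hydrogen, and C8 is bonded to C5; the ring double bond joins C5 and C9. Two bonds break, C1-C3 and C8-C3, both at C3, which leaves the ring. C1-C9 rises to a double bond, C5-C8 rises to a double bond, and C9-C5 drops to a single bond. C3-O7, a double bond in the ketone, is a triple bond in carbon monoxide. The one group that is changed stands on C5: a 3-pyridyl group in the 3-pyridyl member, bonded through a ring carbon separated from the ring nitrogen by one carbon, and a chlorine atom in the chloro member. C5 is an end of both C9-C5 and C5-C8, lies next to C8, and stands two bonds from C3. The products of each reaction are carbon monoxide, made up of C3 and O7, and an open-chain diene with the carbon chain C1, C9, C5, C8 and the changed group on C5.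

Both kinds of energy rest on the geometries computed at B3LYP-D3(BJ)/def2-SVP, and the harmonic frequencies are computed there too; for either member a barrier is the height above the reactant at its lowest located minimum; a gap is called only where it is larger than 1.0 kcal/mol; the level and the medium stay the same throughout: B3LYP-D3(BJ)/def2-SVP, in the gas phase; a free energy here means 298.15 K and an ideal gas at 1 atm for every molecule. In electronic energy the barrier is 54.7 kcal/mol for the 3-pyridyl member and 53.4 kcal/mol for the chloro member: the two lie 1.3 kcal/mol apart, and the chloro member has the lower barrier. In free energy the calculation gives 52.0 kcal/mol for the 3-pyridyl member and 50.5 kcal/mol for the chloro member; the chloro member's is the lower by 1.5 kcal/mol. The 3-pyridyl member's barrier moves by -2.7 kcal/mol from electronic energy to free energy, the chloro member's by -2.9 kcal/mol: the gap (the chloro member's barrier less the 3-pyridyl member's) goes from -1.3 kcal/mol to -1.5 kcal/mol and so moves by 0.2 kcal/mol. With 320 pairs of 264 reactions of this class counted, a gap moves by 0.3 kcal/mol in the median where a barrier moves by 3.0 kcal/mol (sizes alone), and by 0.8 kcal/mol or less in eight pairs of ten; of the 131 pairs whose gap is called in electronic energy, the order in free energy is the same in 111, the reverse in none and too close to call in 20; the count takes in this pair too. With a further pair of the class in view, the gap in electronic energy stands for the gap in free energy, give or take 0.8 kcal/mol in eight cases of ten; a barrier by itself moves by 3.0 kcal/mol in the median, at least twice as far as a gap (0.3 kcal/mol); what is counted is what the change of the kind of energy does to a pair's gap, not the error of the harmonic treatment. Worked on this pair: a move of 0.2 kcal/mol, within the allowance of 0.8 kcal/mol; and the order stands: the lower barrier is the chloro member's in electronic energy and in free energy.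

How often such an estimate holds was counted on some computed cases of the class; for further cases it may hold less often.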